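Which bonds have to be broken and made, between which labelled atoms, in the step `CC[C:8]1=[C:1](OC)[C@H:4]2CC[C@@H:7]1[C:2]2=[O:5]>>CC[C:8]1=[CH:7]CC[CH:4]=[C:1]1OC.[C-:2]#[O+:5]`?

The step drawn here, read from left to right, is a cheletropic loss of carbon monoxide from a cyclic ketone to a diene.

Two bonds have to be broken, C4-C2 and C7-C2, and these are the two bonds that hold the carbonyl carbon C2 in the ring system of the reactant. No bond has to be made between atoms that stand apart in the reactant; the remaining changes are changes of order between atoms already bonded. C4-C1 rises to a double bond, C8-C7 rises to a double bond, C1-C8 drops to a single bond, and C2-O5 rises to a triple bond.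

The reactant is a bridged bicyclic ketone with seven ring carbons. C4 and C7 are its two bridgeheads, and each bears one hydrogen. Three bridges join them: C2 alone, which carries O5 as the carbonyl oxygen; the pair C1 and C8, joined by a carbon-carbon double bond; and a chain of two methylene groups, whose bonds stay as drawn. C1 is bound to C4 and bears a methoxy group. C8 is bound to C7 and bears an ethyl group. Neither C1 nor C8 carries a hydrogen.

What is new in the organic product is an unbridged six-membered ring of C1, C8, C7, the two methylene carbons and C4, in which C4 and C7 each bear one hydrogen and one double bond. C2 and O5 leave as carbon monoxide, drawn with a negative charge on C2 and a positive charge on O5.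

Gas phase, electronic energies, barriers from the reactant at its lowest located minimum; the geometries come from B3LYP-D3(BJ)/def2-SVP. From B3LYP-D3(BJ)/def2-SVP to ωB97M-V/def2-TZVP this step's barrier goes from 33.4 kcal/mol to 37.0 kcal/mol: by +3.6 kcal/mol. In its class, 378 steps computed alike, the same change comes to +2.5 kcal/mol in the median and to between +1.2 kcal/mol and +3.4 kcal/mol in eight of ten: this step lies over the upper end of that span. What to allow for on a next step of this class computed alike: 1.3 kcal/mol around the barrier at B3LYP-D3(BJ)/def2-SVP with the class's median added, as in eight of ten or more of these steps. On this step itself 33.4 kcal/mol with the median added gives 35.9 kcal/mol, 1.1 kcal/mol from the 37.0 kcal/mol at ωB97M-V/def2-TZVP: within that allowance.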